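Start with what hangs on the reacting atoms in `C/[N:9]=[N+:3](\C)[N-:5]C(=O)C(F)(F)F.COC[CH:7]=[CH2:8]>>COC[C@H:7]1[N:5](C(=O)C(F)(F)F)[N:3](C)[N:9](C)[CH2:8]1`. In the chain of three nitrogens, N5 carries the negative charge and the trifluoroacetyl group, N3 in the middle carries the positive charge and a methyl group, and N9 at the other end carries a methyl group and a double bond to N3. On the alkene, C7 carries the methoxymethyl group and C8 is a methylene end.

The step drawn here, read from left to right, is a 1,3-dipolar cycloaddition of an azimine to an alkene.

Two bonds form, N9-C8 and N5-C7. The N9-N3 bond drops to a single bond, and the C8-C7 bond drops to a single bond. The product is a five-membered ring of C7, N5, N3, N9 and C8, with a methyl group on N3, a methyl group on N9, the trifluoroacetyl group on N5 and the methoxymethyl group on C7.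

The saddle point of this step and the minima on both sides were optimised at B3LYP-D3(BJ)/def2-SVP. At the saddle point the reacting atoms form a ring of five atoms, and the shape is endo. Every other level here is a single point on those structures.

I read a computed barrier the way I read a yield: it comes with its conditions attached. How high is the barrier at the level of the optimisation? What do the other levels give for this saddle point? How far from the first figure does each of them stand?

For all that comes next, the level is B3LYP-D3(BJ)/def2-SVP in the gas phase and the energies are given in electronic energy, unless something else is named; a barrier is counted from the separated molecules. The starting figure is a barrier of 2.7 kcal/mol in electronic energy above the separated molecules at B3LYP-D3(BJ)/def2-SVP in the gas phase. The first single point comes to a barrier of 14.3 kcal/mol in electronic energy above the separated molecules at B3LYP/def2-SVP//B3LYP-D3(BJ)/def2-SVP in the gas phase. Next comes a barrier of 8.6 kcal/mol in electronic energy above the separated molecules at PBE0-D3(BJ)/def2-TZVP//B3LYP-D3(BJ)/def2-SVP in the gas phase. Another single point gives a barrier of 11.5 kcal/mol in electronic energy above the separated molecules at M06-2X/def2-TZVP//B3LYP-D3(BJ)/def2-SVP in the gas phase. The set closes with a barrier of 12.4 kcal/mol in electronic energy above the separated molecules at ωB97X-D/def2-TZVP//B3LYP-D3(BJ)/def2-SVP in the gas phase.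

What about the other end of the step, the energy between the two starting molecules and the finished ring? The count starts with a reaction energy of -51.5 kcal/mol in electronic energy between the separate, relaxed molecules of the two sides at B3LYP-D3(BJ)/def2-SVP in the gas phase. Next comes a reaction energy of -42.1 kcal/mol in electronic energy between the separate, relaxed molecules of the two sides at B3LYP/def2-SVP//B3LYP-D3(BJ)/def2-SVP in the gas phase. Then stands a reaction energy of -49.6 kcal/mol in electronic energy between the separate, relaxed molecules of the two sides at PBE0-D3(BJ)/def2-TZVP//B3LYP-D3(BJ)/def2-SVP in the gas phase. After that the calculation has a reaction energy of -50.0 kcal/mol in electronic energy between the separate, relaxed molecules of the two sides at M06-2X/def2-TZVP//B3LYP-D3(BJ)/def2-SVP in the gas phase. The set closes with a reaction energy of -49.6 kcal/mol in electronic energy between the separate, relaxed molecules of the two sides at ωB97X-D/def2-TZVP//B3LYP-D3(BJ)/def2-SVP in the gas phase.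

Now back to the barrier, with each gap counted against the level of the optimisation. What does the dispersion term do there? At B3LYP-D3(BJ)/def2-SVP, in electronic energy, the D3(BJ) dispersion term lowers the barrier, counted from the separated molecules, by 11.5 kcal/mol. And the three remaining levels? Going from B3LYP-D3(BJ)/def2-SVP to PBE0-D3(BJ)/def2-TZVP//B3LYP-D3(BJ)/def2-SVP, in electronic energy in the gas phase, raises the barrier, counted from the separated molecules, by 5.8 kcal/mol. For the next one, going from B3LYP-D3(BJ)/def2-SVP to M06-2X/def2-TZVP//B3LYP-D3(BJ)/def2-SVP, in electronic energy in the gas phase, raises the barrier, counted from the separated molecules, by 8.8 kcal/mol. For the last one, going from B3LYP-D3(BJ)/def2-SVP to ωB97X-D/def2-TZVP//B3LYP-D3(BJ)/def2-SVP, in electronic energy in the gas phase, raises the barrier, counted from the separated molecules, by 9.7 kcal/mol.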